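What sits at the reacting atoms of `C[C:4]1=[CH:2][CH:8]=[C:5](Br)[CH2:6][S:9](=O)(=O)[CH2:1]1>>C[C:4](/[CH:2]=[CH:8]\[C:5](Br)=[CH2:6])=[CH2:1].O=[S:9]=O`? S9 carries two oxygens and stands between the methylene carbons C1 and C6.

As drawn, from left to right, this step is a cheletropic loss of sulfur dioxide from a 2,7-dihydrothiepine 1,1-dioxide to a hexa-1,3,5-triene whose middle double bond is cis along the chain.

What lies next to those two methylene carbons? C1 is bonded to C4, which bears the methyl group and a double bond to C2. C6 is bonded to C5, which bears the bromine and a double bond to C8. C2 and C8 bear one hydrogen each and are joined by a single bond. The seven-membered ring counts six carbons and S9.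

Which bonds break? C1-S9 and C6-S9 break, and S9 departs with both its oxygens as `O=S=O`.

What is new in `[CH2:1]=[C:4](C)/[CH:2]=[CH:8]\[C:5](=[CH2:6])Br`? C4-C1, C6-C5 and C8-C2 each rise to a double bond, and C5-C8 and C2-C4 each drop to a single bond. C1 and C6 now stand as the methylene ends of the chain. C5 holds its bromine beside the new double bond to C6, and C4 holds its methyl group beside the new double bond to C1.

Barriers from the reactant at its lowest located minimum, in electronic energy, in the gas phase, on geometries optimised at B3LYP-D3(BJ)/def2-SVP. +2.7 kcal/mol: by so much this step's barrier moves from M06-2X/def2-TZVP, 34.0 kcal/mol, to ωB97M-V/def2-TZVP, 36.7 kcal/mol. Over 109 steps of the class, computed alike, that change has a median of +2.7 kcal/mol; its middle eight tenths run from +2.5 kcal/mol to +3.0 kcal/mol: this step lies inside that span. For a next step of this class computed alike, add the class's median to its barrier at M06-2X/def2-TZVP and allow 0.3 kcal/mol either way for the barrier at ωB97M-V/def2-TZVP: it held in eight of ten or more of these steps. This step itself: 34.0 kcal/mol at M06-2X/def2-TZVP against 36.7 kcal/mol at ωB97M-V/def2-TZVP, 2.7 kcal/mol apart; with the median added 36.7 kcal/mol, 0.0 kcal/mol apart: within the allowance. This step does not belong to the 109 steps counted.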